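Six atoms make up the ring in which the bonds change when the two molecules of `CO[C:7]([CH:1]=[CH2:9])=[CH2:6].O=C[C:5](F)=[CH2:4]>>CO[C:7]1=[CH:1][CH2:9][CH2:4][C@:5](F)(C=O)[CH2:6]1` meet: C9, C1, C7, C6, C5 and C4. C7 carries the methoxy group, and C5 carries the fluorine and the formyl group. Two new bonds close the ring, C9-C4 and C6-C5. C1-C7 rises to a double bond, while C9-C1, C7-C6 and C4-C5 each drop to a single bond. The step drawn here, read from left to right, is a Diels-Alder reaction. The transition state in the calculation is endo, with the formyl group s-cis to the C4-C5 double bond.

A chemist who asks for the barrier of this step still has several things to pin down. How high is it? From which starting point is it counted? What happens to the number when the method changes, and when the medium changes?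

To keep the count straight, unless the sentence names something else, read every energy as electronic energy at ωB97M-V/def2-TZVP on geometries from B3LYP-D3(BJ)/def2-SVP in the gas phase and every barrier as measured from the separated molecules. On that footing the calculation gives a barrier of 18.4 kcal/mol at ωB97M-V/def2-TZVP//B3LYP-D3(BJ)/def2-SVP in the gas phase, in electronic energy, above the separated molecules. The same saddle point then carries a barrier of 21.7 kcal/mol at ωB97M-V/def2-TZVP//B3LYP-D3(BJ)/def2-SVP in the gas phase, in electronic energy, above the complex of the two partners. How far apart do the two starting points lie when the energies come from the method that made the geometries? Counted from the complex of the two partners the barrier in electronic energy at B3LYP-D3(BJ)/def2-SVP in the gas phase is 5.1 kcal/mol higher than counted from the separated molecules. One caution: in a basis of this size each partner borrows the other's basis functions once the two are close, which lowers the complex and the transition state by a few kcal/mol against the separated molecules (basis-set superposition).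

Now keep the structures and swap the method. One set of structures, the saddle point and the minima on both sides as optimised at B3LYP-D3(BJ)/def2-SVP, gives a barrier in electronic energy above the separated molecules in the gas phase of 9.9 kcal/mol at B3LYP-D3(BJ)/def2-SVP, 15.4 kcal/mol at M06-2X/6-311+G(d,p), 14.8 kcal/mol at ωB97X-D/def2-SVP, 18.2 kcal/mol at ωB97X-D/def2-TZVP and 18.4 kcal/mol at ωB97M-V/def2-TZVP. Each method can also be held against the one that made the geometries. First, set against B3LYP-D3(BJ)/def2-SVP, M06-2X/6-311+G(d,p)//B3LYP-D3(BJ)/def2-SVP raises the barrier, counted from the separated molecules, by 5.5 kcal/mol; both barriers are in electronic energy in the gas phase. In the next pair, set against B3LYP-D3(BJ)/def2-SVP, ωB97X-D/def2-SVP//B3LYP-D3(BJ)/def2-SVP raises the barrier, counted from the separated molecules, by 4.9 kcal/mol; both barriers are in electronic energy in the gas phase. In the third pair, set against B3LYP-D3(BJ)/def2-SVP, ωB97X-D/def2-TZVP//B3LYP-D3(BJ)/def2-SVP raises the barrier, counted from the separated molecules, by 8.3 kcal/mol; both barriers are in electronic energy in the gas phase.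

The surroundings come last. What does a continuum around the molecules do to the barrier? Two solvents were tried, each in two models. In the first case, the barrier, counted from the separated molecules, moves by 0.4 kcal/mol on the way from the gas phase into a conductor-like polarizable continuum model of toluene, at B3LYP-D3(BJ)/def2-SVP, in electronic energy: the two values count as about the same. In the second, the barrier, counted from the separated molecules, moves by 0.8 kcal/mol on the way from the gas phase into the SMD (solvation model based on density) continuum model of toluene, at B3LYP-D3(BJ)/def2-SVP, in electronic energy: the two values count as about the same. Turning to the other solvent, the barrier, counted from the separated molecules, moves by 0.8 kcal/mol on the way from the gas phase into a conductor-like polarizable continuum model of acetonitrile, at B3LYP-D3(BJ)/def2-SVP, in electronic energy: the two values count as about the same. In the final case, the barrier, counted from the separated molecules, falls by 1.4 kcal/mol on the way from the gas phase into the SMD (solvation model based on density) continuum model of acetonitrile, at B3LYP-D3(BJ)/def2-SVP, in electronic energy.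

Where does the step lead? It ends in the six-membered ring of `COC1=CCC[C@](F)(C=O)C1`. The step has a reaction energy of -37.2 kcal/mol at ωB97M-V/def2-TZVP//B3LYP-D3(BJ)/def2-SVP in the gas phase, in electronic energy, between the minima at the two ends of the path. The calculation also reports a reaction energy of -33.6 kcal/mol at B3LYP-D3(BJ)/def2-SVP in the gas phase, in electronic energy, between the minima at the two ends of the path.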